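The bonds to be made in `[CH2:4]=[S+:6][O-:7].CN(C)C(=O)[C:3]#[CH:5]>>CN(C)C(=O)[C:3]1=[CH:5][CH2:4][S:6][O:7]1` are C4-C5 and O7-C3. The step drawn here, read from left to right, is a 1,3-dipolar cycloaddition of a sulfine (a thiocarbonyl oxide) to an alkyne. The sulfine `[CH2:4]=[S+:6][O-:7]` is a chain of three heavy atoms: C4, a methylene end, is double-bonded to S6, which carries a formal positive charge and is joined to O7, which carries a formal negative charge. The alkyne `[CH:5]#[C:3]C(=O)N(C)C` has its triple bond between C3 and C5. C5 is the terminal carbon, with one hydrogen, and C3 bears the dimethylamide group through that group's carbonyl carbon. The new bond C4-C5 joins the methylene end of the sulfine to the terminal carbon of the alkyne, and the new bond O7-C3 joins the oxygen of the sulfine to the amide-bearing carbon. C4-S6 drops to a single bond. C5-C3, triple in the alkyne, is a double bond on the product side. The product `CN(C)C(=O)[C:3]1=[CH:5][CH2:4][S:6][O:7]1` is a five-membered ring with the sequence C3, C5, C4, S6, O7, and it carries formal charges on none of its atoms. By reaction energy is meant the difference between the separate, relaxed molecules of the two sides; one set of geometries, optimised at B3LYP-D3(BJ)/def2-SVP, serves both levels; all energies are electronic energies in the gas phase. At B3LYP-D3(BJ)/def2-SVP this step's reaction energy is -66.3 kcal/mol; at B3LYP-D3(BJ)/def2-TZVP it is -46.8 kcal/mol: a shift of +19.5 kcal/mol. For this class (679 counted steps), the shift has its median at +19.0 kcal/mol; +17.7 kcal/mol to +20.7 kcal/mol holds eight of ten; this step, one of those counted, lies inside that span. For a further step in this class, its reaction energy at B3LYP-D3(BJ)/def2-SVP plus 19.0 kcal/mol stands for the one at B3LYP-D3(BJ)/def2-TZVP, with a margin of 1.7 kcal/mol, that span's farthest reach from its median; what the margin covers is the shift's spread among the counted steps, not the error of either level. For this step the rule yields -66.3 kcal/mol plus 19.0 kcal/mol, that is -47.3 kcal/mol, against -46.8 kcal/mol at B3LYP-D3(BJ)/def2-TZVP, a gap of 0.5 kcal/mol, inside the margin.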